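`CCC[C:4](=[C:7]=[O:6])[C:9](C)=[O:10].[CH:1]#[CH:5]`

C4 carries a propyl chain and is bonded to the ketene carbon C7, which holds O6. C4 also carries an acetyl group, whose carbon C9 holds a methyl group and the ketone oxygen O10. The partner is an alkyne with one hydrogen on each of its carbons, C1 and C5. The step as drawn is `CCC[C:4](=[C:7]=[O:6])[C:9](C)=[O:10].[CH:1]#[CH:5]>>CCC[c:4]1[c:7](=[O:6])[cH:5][cH:1][o:10][c:9]1C`.

As drawn, from left to right, this step is a [4+2] cycloaddition of an alpha-oxoketene with an alkyne to a 4H-pyran-4-one.

Two bonds form, O10-C1 and C7-C5. In the product C7 still carries O6 as a carbonyl oxygen, C4 still bears the propyl chain and C9 still bears the methyl group. C1 and C5 end as ring carbons with one hydrogen each.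

What would one expect from these structures? The forecaster reasoned that C7 would be strongly electrophilic and open to attack. The forecaster argued that the unpolarized alkyne would not attack symmetrically. The forecaster expected C7-C5 to form before O10-C1, because the carbon-carbon bond should be the stronger one. To the forecaster, C1 would become electrophilic only once C7-C5 had developed. The path should then run in two stages, with one saddle point and the ring closing at O10 on the way down.

What of the height and the place of the saddle point? The forecaster reasoned that the alkyne would have to distort from linearity at a cost. It reasoned that the reactive ketene unit would offset this cost and that the barrier would end above that of an activated partner. The transition state should sit at an intermediate point, neither reactant-like nor product-like. The forecaster pictured one bond well developed there and the other barely started.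

For all that comes, energies are given in electronic energy at B3LYP-D3(BJ)/def2-SVP in the gas phase, unless something else is named, and a barrier is counted from the complex of the two partners. By bond order is meant the Wiberg bond order in the IAO basis, by charge the IAO charge.

Two atom pairs carry the story, O10 with C1 and C7 with C5: at 24% of the stretch of the path in which the bonds change the electronic energy at B3LYP-D3(BJ)/def2-SVP in the gas phase is 20.6 kcal/mol above the complex of the two partners, with O10-C1 at 2.23 Å (bond order 0.14), C7-C5 at 2.16 Å (0.25).

Where on the path does the transition state lie? The transition state lies at 31% of the stretch of the path in which the bonds change. The blind forecast that the transition state would be central does not hold: judged by how far the bond changes have come at the transition state, 23% on average (under 40% early, over 60% late), the transition state is early; the per cent of the stretch says where it lies on the way, which is another measure.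

How high is the barrier? The calculation gives a barrier of 26.7 kcal/mol in electronic energy above the complex of the two partners at ωB97M-V/def2-TZVP//B3LYP-D3(BJ)/def2-SVP in the gas phase. Beside it stands a barrier of 21.2 kcal/mol in electronic energy above the complex of the two partners at B3LYP-D3(BJ)/def2-SVP in the gas phase. The blind forecast of 26.0 kcal/mol for the barrier in electronic energy above the complex of the two partners at B3LYP-D3(BJ)/def2-SVP in the gas phase came out 4.8 kcal/mol too high.

Do the two bonds change together or one after the other? C7-C5 reaches half of its change at 44% of the stretch of the path in which the bonds change, and O10-C1 reaches half of its change at 56% of that stretch. The blind forecast that C7-C5 would change before O10-C1 along the path has the numbers leaning its way: they put C7-C5 ahead, though not by enough on every measure for a firm call.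

As for the shape of the path, the forecast that the path would run in two stages does not hold: the path runs in one stage.

On the far side of the barrier the atoms to look at are again O10, C1, C7 and C5: at 74% of the stretch of the path in which the bonds change the electronic energy at B3LYP-D3(BJ)/def2-SVP in the gas phase is 14.4 kcal/mol below the complex of the two partners, with O10-C1 at 1.76 Å (bond order 0.79), C7-C5 at 1.61 Å (0.91).

At 74% of that stretch the path is not yet at its end: the energy there lies 48.4 kcal/mol above the minimum at the product end of the path. The step has a reaction energy of -62.8 kcal/mol in electronic energy between the minima at the two ends of the path at B3LYP-D3(BJ)/def2-SVP in the gas phase.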